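Take the 4-nitrophenyl member as your model: `C[C:6](C)(/[CH:5]=[CH:3]/c1ccc([N+](=O)[O-])cc1)[S:1][C:7]#[N:4]>>C[C:6](C)=[CH:5][C@H:3](c1ccc([N+](=O)[O-])cc1)[N:4]=[C:7]=[S:1]`. On C6 you see two methyl groups and the sulfur S1. C5 carries one hydrogen and links C6 to C3. C3 holds the 4-nitrophenyl ring directly, and S1 bears the cyano group, made of C7 and N4.

What has to change? N4-C3 forms and S1-C6 breaks. C5-C3 drops to a single bond, C7-N4 drops to a double bond, C6-C5 rises to a double bond, and C7-S1 rises to a double bond. Count the atoms S1, C7, N4, C3, C5 and C6, and you have a ring of six atoms at the transition state.

What differs from member to member? Only the group on C3. Here are the cyclopentyl member `C[C:6](C)(/[CH:5]=[CH:3]/C1CCCC1)[S:1][C:7]#[N:4]`, the pentafluorophenyl member `C[C:6](C)(/[CH:5]=[CH:3]/c1c(F)c(F)c(F)c(F)c1F)[S:1][C:7]#[N:4]` and the 4-methylphenyl member `Cc1ccc(/[CH:3]=[CH:5]/[C:6](C)(C)[S:1][C:7]#[N:4])cc1`. Sort them as drawn. Three members put a benzene ring on C3. In the 4-nitrophenyl member a nitro group stands opposite the point of attachment, and in the 4-methylphenyl member a methyl group stands there. In the pentafluorophenyl member every free ring position bears fluorine. The cyclopentyl member puts a saturated ring of five carbons on C3. In all four, the varied group sits on the atom that takes up N4, two bonds away from C6.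

What would you guess from the drawings alone? The forecaster reasoned that the transition state would separate charge, with the allyl frame positive and the thiocyanate fragment negative. It reasoned that the group on C3 would matter through how well it tolerated positive charge on that atom. The forecaster expected that the 4-methylphenyl group would give the lowest barrier, feeding electron density into the benzylic centre. Cyclopentyl should come second, because it could help as an alkyl donor but could not spread the charge into a pi system. The pentafluorophenyl group should come third, because its fluorines would withdraw electrons and would twist the ring out of conjugation. The forecaster expected that the 4-nitrophenyl group would give the highest barrier, because its nitro group should fight the developing cation hardest.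

Now for the energies. Unless something else is named, barriers are counted from the reactant at its lowest located minimum and given in electronic energy, in the gas phase, at ωB97M-V/def2-TZVP//B3LYP-D3(BJ)/def2-SVP. The blind forecast that the barriers would rise in the order the 4-methylphenyl member, the cyclopentyl member, the pentafluorophenyl member and the 4-nitrophenyl member holds as far as the calculation tells them apart: in rising order of the barrier in electronic energy above the reactant at its lowest located minimum at ωB97M-V/def2-TZVP//B3LYP-D3(BJ)/def2-SVP in the gas phase: the cyclopentyl member, 22.0 kcal/mol, and the 4-methylphenyl member, 22.2 kcal/mol, about the same; the 4-nitrophenyl member, 23.9 kcal/mol, and the pentafluorophenyl member, 24.1 kcal/mol, about the same. Across the series you have a range of 2.1 kcal/mol between the lowest and the highest value of the barrier in electronic energy above the reactant at its lowest located minimum at ωB97M-V/def2-TZVP//B3LYP-D3(BJ)/def2-SVP in the gas phase in the series. Beside it stands a range of 1.6 kcal/mol between the lowest and the highest value of the barrier in electronic energy above the reactant at its lowest located minimum at B3LYP-D3(BJ)/def2-SVP in the gas phase in the series.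

Which other quantity shifts from member to member? Begin with the reaction energy. In rising order of the reaction energy in electronic energy between the reactant and the product, each at its lowest located minimum at ωB97M-V/def2-TZVP//B3LYP-D3(BJ)/def2-SVP in the gas phase: the cyclopentyl member, -5.0 kcal/mol; the 4-nitrophenyl member, -1.7 kcal/mol, and the 4-methylphenyl member, -1.6 kcal/mol, and the pentafluorophenyl member, -0.8 kcal/mol, about the same.

Now look at the transition state itself, starting with the bond that forms. In rising order of the length of N4-C3 at the transition state: the pentafluorophenyl member, 2.16 Å, and the 4-nitrophenyl member, 2.17 Å, and the 4-methylphenyl member, 2.18 Å, about the same; the cyclopentyl member, 2.26 Å. And the bond that breaks? In rising order of the length of S1-C6 at the transition state: the cyclopentyl member, 2.79 Å; the 4-nitrophenyl member, 2.96 Å, and the pentafluorophenyl member, 2.97 Å, about the same; the 4-methylphenyl member, 3.03 Å. Does the S1-C6 distance go along with the barrier here? Among the four members, in two of the four pairs that differ in both, the lower barrier in electronic energy above the reactant at its lowest located minimum at ωB97M-V/def2-TZVP//B3LYP-D3(BJ)/def2-SVP in the gas phase goes with the shorter S1-C6 distance at the transition state, in the other two with the longer: the two do not go one way together.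

For the progress of each bond, note that bond orders are Wiberg bond orders in the IAO basis, at B3LYP-D3(BJ)/def2-SVP. How much of the change has happened at the saddle point? In rising order of the mean share of their change in bond order that the forming and breaking bonds have made at the transition state: the cyclopentyl member, 50%; the 4-methylphenyl member, 57%, and the 4-nitrophenyl member, 57%, and the pentafluorophenyl member, 57%, about the same. On the position along the path, the transition state is central in all four members.

Inside each member, which of the two bonds has moved further? At the transition state of the 4-nitrophenyl member, S1-C6 is further along than N4-C3, and at the transition state of the cyclopentyl member, S1-C6 is further along than N4-C3. At the transition state of the pentafluorophenyl member, N4-C3 is less advanced than S1-C6, and S1-C6 is further along than N4-C3 at the transition state of the 4-methylphenyl member.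

How evenly do the two bonds change? The calculation arrives at a synchronicity of 0.51 at the transition state of the 4-nitrophenyl member and a synchronicity of 0.48 at the transition state of the cyclopentyl member. Next to these stand a synchronicity of 0.52 at the transition state of the pentafluorophenyl member and a synchronicity of 0.49 at the transition state of the 4-methylphenyl member.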